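`Cc1ccc(/[CH:7]=[CH:3]/[CH2:9][Si:5](F)(F)F)cc1`

The job is one bond to make, Si5-C7, and one to break, Si5-C9, in `Cc1ccc(/[CH:7]=[CH:3]/[CH2:9][Si:5](F)(F)F)cc1>>Cc1ccc([C@H:7]([CH:3]=[CH2:9])[Si:5](F)(F)F)cc1`. The silicon with its three fluorines moves from C9 across to C7, along a chain of three carbons. The double bond moves the other way: C3-C7 drops to a single bond and C9-C3 rises to a double bond. C7 ends up bearing silicon, a hydrogen, C3 and the group it started with.

The second reaction, `COC(OC)/[CH:7]=[CH:3]/[CH2:9][Si:5](F)(F)F>>COC(OC)[C@H:7]([CH:3]=[CH2:9])[Si:5](F)(F)F`, runs the same way with the same labels. The 4-methylphenyl ring on C7 is gone, and a dimethoxymethyl group stands there instead: one carbon carrying two methoxy groups. The rest of the chain and the silicon are untouched. The swap sits directly on C7, an atom that gains a bond to silicon.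

Three things are open. What does this swap do to the barrier? Does it show up at Si5-C7, the bond forming right at the changed carbon? Or does it show up at Si5-C9, at the other end of the chain?

For the energies, the level here is ωB97M-V/def2-TZVP//B3LYP-D3(BJ)/def2-SVP in the gas phase and the kind of energy electronic energy, save where another is named; a barrier is measured from the minimum at the reactant end of the path. In the calculation, from the 4-methylphenyl member to the dimethoxymethyl member the barrier in electronic energy above the minimum at the reactant end of the path at ωB97M-V/def2-TZVP//B3LYP-D3(BJ)/def2-SVP in the gas phase goes down by 2.5 kcal/mol, from 47.5 kcal/mol to 45.0 kcal/mol.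

Now the two transition states, one bond at a time, starting at the carbon that carries the group. To follow how far a bond has moved, bond orders are Wiberg bond orders in the IAO basis, at B3LYP-D3(BJ)/def2-SVP. At the new bond to C7, the two members are about the same in the Si5-C7 distance and the share of its change in bond order that Si5-C7 has made, all at the transition state.

The next stop is C9, two bonds along the chain from C7. How long is the breaking bond there? Si5-C9 at the transition state of the 4-methylphenyl member, 2.21 Å, is longer than that bond at the transition state of the dimethoxymethyl member, 2.15 Å. And how far has it come on its way to breaking? The share of its change in bond order that Si5-C9 has made at the transition state of the dimethoxymethyl member, 58%, is smaller than that at the transition state of the 4-methylphenyl member, 65%.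

How do the two silicon-carbon bonds stand inside each member? At the transition state of the 4-methylphenyl member, Si5-C9 is further along than Si5-C7. Si5-C7 at the transition state of the dimethoxymethyl member, 2.18 Å, and Si5-C9, 2.15 Å, are about the same.

Where on the path do the two saddle points sit? The transition state is central in both members. And where does the step end? The reaction energy in electronic energy between the minima at the two ends of the path at ωB97M-V/def2-TZVP//B3LYP-D3(BJ)/def2-SVP in the gas phase for the dimethoxymethyl member, 3.2 kcal/mol, is lower than that for the 4-methylphenyl member, 5.3 kcal/mol.

Does the barrier go along with the Si5-C9 distance at the transition state here?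

In this pair the lower barrier in electronic energy above the minimum at the reactant end of the path at ωB97M-V/def2-TZVP//B3LYP-D3(BJ)/def2-SVP in the gas phase goes with the shorter Si5-C9 distance at the transition state.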